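The drawn structures are `CS(=O)(=O)NC[C@H]1OC[C@@](O)(CNC(=O)c2ccccc2)[C@@H]1[OH:1].CC(C)[C:2](=O)[n+:6]1ccc(N2CCCC2)cc1.CC(C)C(=O)[O-:9]>>CC(C)[C:2](=O)[O:1][C@@H]1[C@@H](CNS(C)(=O)=O)OC[C@@]1(O)CNC(=O)c1ccccc1.CC(C)C(=O)[OH:9].c1c[n:6]ccc1N1CCCC1`. The substrate is built on a five-membered ring that contains one oxygen atom. This ring bears a methanesulfonamide side chain, a carbon with a tertiary hydroxyl group and a benzamide side chain, and a ring carbon with the secondary hydroxyl group O1-H1. The isobutyryl pyrrolidinopyridinium carries its acyl carbon C2 on the ring nitrogen N6, and the ion has a formal positive charge. The isobutyrate has a formal negative charge, and O9 is its labelled oxygen. On the right of the arrow, O1 is bonded to C2 in the ester, the former H1 is bonded to O9 in isobutyric acid, and N6 is the neutral ring nitrogen of the pyrrolidinopyridine. As drawn, the step is an acyl transfer from an acyl pyridinium ion to an alcohol, with a carboxylate taking the proton.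

The forecaster had the structures, the changing bonds, the method and the questions, but no number. The forecaster pictured the reactants as a tight ion pair. That charge attraction should stabilise the reactants, and the forecaster reasoned that the reaction would have to reorganise part of it. The forecaster argued that charge should be only partly separated at the transition state because the carboxylate would be neutralised as the proton arrived. The forecaster judged the acyl pyridinium ion to be strongly electrophilic. It thought the pyrrolidine donor would temper this only in part. The forecaster inferred one figure for the barrier from these effects.

The forecaster reasoned that the pyridine should be an excellent leaving group, so C2-N6 should be clearly stretched at the transition state. It expected that bond to be incompletely broken, since expulsion should follow the build-up of negative charge on the forming tetrahedral centre. The forecaster argued that O1 should need to shed positive charge as it bonds to C2. It reasoned that the carboxylate should be a strong base in the gas phase. The forecaster concluded that O1-H1 should be considerably stretched at the transition state.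

Now to the calculation. Numbers mean gas-phase electronic energy, counted from the reactant-side minimum; at the reactant end the molecules form one complex. The source of the structures and energies is a neural network potential named OrbMol v2. The potential imitates ωB97M-V with def2-TZVPD. A small network taught on like steps at the potential's target DFT level corrected the electronic energies. The step comes out with a barrier of 4.7 kcal/mol; the blind forecast of 13.0 kcal/mol for the barrier turned out 8.3 kcal/mol too high. The energy balance of the step is an energy change of -13.0 kcal/mol from the first minimum to the last, the products lying together as one complex. A single arrangement and conformer of the partners was followed, and a lower one may exist.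

The geometry comes next, and GFN2-xTB provided the bond orders, of Wiberg's kind. The new ester bond shows an O1-C2 distance of 1.92 Å in the transition structure and an O1-C2 bond order of 0.32. In the ester itself the calculation yields O1-C2 measuring 1.37 Å at the product end of the path. On the side of the pyridine ring stand a C2-N6 distance of 1.48 Å at the reactant end and a C2-N6 distance of 1.54 Å at the transition state. The forecast of 1.85 Å for C2-N6 lay 0.31 Å too long. That bond carries a C2-N6 bond order of 0.81.

Around the proton, the computed structure has H1-O9 at 1.23 Å at the saddle point, and the acid has H1-O9 at 0.98 Å at the product end. The two bonds to H1 carry an H1-O9 bond order of 0.40 at the transition state and an O1-H1 bond order of 0.42. The hydroxyl bond itself shows O1-H1 of length 1.01 Å at the start of the path and an O1-H1 distance of 1.17 Å at the transition state. The guess of 1.25 Å for O1-H1 proved 0.08 Å too long. Zero-point energy is missing from the electronic energies, while a hydrogen moves in this step. A hydrogen bond that is not drawn joins a hydroxyl hydrogen that stays on its atom to O9 at all three points. The path ends with the pyridine off the carbon, and a shallow adduct in between cannot be ruled out at the reference level.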